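The atom labels mark which bonds have to be made and which have to give way: `CC[N:5]=[N+:3]=[N-:2].C/[CH:1]=[CH:9]\[N+](=O)[O-]>>CC[N:5]1[N:3]=[N:2][C@@H:1](C)[C@H:9]1[N+](=O)[O-]`. As drawn, from left to right, this step is a 1,3-dipolar cycloaddition of an azide to an alkene. Two bonds have to be made: N5-C9 and N2-C1. Two double bonds each give up a bond: N5-N3 drops to a single bond, and C9-C1 drops to a single bond. On the left stand two molecules. One is ethyl azide, a chain of three nitrogens, N5, N3 and N2, with the ethyl group on N5; as drawn, N3 carries a formal plus charge and N2 a formal minus charge. The other is a nitroalkene, with C1 and C9 as its double-bonded carbons. C1 carries a methyl group and C9 carries the nitro group, and these two groups are drawn cis across the double bond. On the right stands one molecule, a triazoline, with a ring of five atoms: N5, N3, N2, C1 and C9. The formal charges of the azide chain are absent from this ring, and its one double bond lies between N3 and N2. C1 and C9 are stereocentres here, and the drawing places the methyl group and the nitro group cis on the ring. In this class two molecules become one; each reaction energy is the difference between the separate, relaxed molecules of the two sides: what the product side has, less what the reactant side has; a single level serves throughout, B3LYP-D3(BJ)/def2-SVP in the gas phase, for geometries and harmonic frequencies too. This step's reaction energy is -31.4 kcal/mol in electronic energy and -27.5 kcal/mol with zero-point energy: a correction of +3.9 kcal/mol. Every vibration keeps some energy even at absolute zero, its zero-point energy; one molecule made from two has more vibrations than the two had together. Taking every class together, over 22,029 computed steps in which two molecules become one, none larger than 28 non-hydrogen atoms, +4.5 kcal/mol is the median correction, and from +3.4 kcal/mol to +5.6 kcal/mol lie four in five; for a similar step of a class not counted here: add 4.5 kcal/mol to its electronic reaction energy; margin 1.1 kcal/mol. That count is mostly of cycloadditions, though, and a whole class of any kind can lie outside its margin. The 636 steps counted for this class have their median correction at +4.0 kcal/mol, and four in five of the corrections lie between +3.6 kcal/mol and +4.5 kcal/mol; this step lies inside that range. The class's rule gives a further step's reaction energy with zero-point energy as its electronic reaction energy plus 4.0 kcal/mol, give or take 0.5 kcal/mol, that range's farthest reach from its median; neither margin says how accurate a reaction energy is at this level: each measures the spread of the correction. For this step the coarser estimate is -26.9 kcal/mol, the computed value -27.5 kcal/mol: 0.6 kcal/mol away, inside the coarser rule's margin of 1.1 kcal/mol. By the class's rule the estimate is -31.4 kcal/mol plus 4.0 kcal/mol, or -27.4 kcal/mol: a gap of 0.1 kcal/mol to the computed -27.5 kcal/mol, inside that rule's margin of 0.5 kcal/mol; the nearer estimate is the class's.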